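The drawn structures set a substituted alkene beside a furan: `COc1cc(OC)c(c(c1)/C=C/c1ccc(cc1)OC)/[CH:1]=[CH:8]/C(c1ccccc1)=O.[cH:7]1[cH:5][cH:2]o[cH:6]1>>O(C)c1ccc(/C=C/c2c(c(OC)cc(OC)c2)[C@H:1]2[C@H:8](C(c3ccccc3)=O)[C@H:2]3[CH:5]=[CH:7][C@@H:6]2O3)cc1`. In the substrate, C1 is bonded to a benzene ring with two methoxy groups, and that ring also carries a styryl arm ending in a methoxyphenyl ring. C8 bears a benzoyl group. In the furan, the oxygen is bonded to C2 and C6, and C7 and C5 complete the ring. Two bonds form, C1-C6 and C8-C2. C1-C8 becomes single, as do C6-C7 and C5-C2, while C7-C5 turns into a double bond. In the product, the oxygen bridges C2 and C6, and the alkene of the styryl arm is drawn unchanged.

This is a Diels-Alder reaction.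

The forecaster was given the structures, the bonds that change, the method and the questions, but no number. The forecaster reasoned that the furan would have to give up its aromatic stabilisation. It thought that a single aryl ketone would activate the alkene only moderately. The forecaster reasoned that the dimethoxyaryl ring on C1 should donate into the enone and make it less electrophilic. It expected the ortho groups to twist that ring. All of these effects were expected to raise the barrier. The forecaster expected dispersion contact between the large substrate and the furan in the gas phase to lower it. The forecaster concluded that these opposing effects would yield one figure for the barrier.

The forecaster reasoned that the polarised enone should make C1 the electrophilic end. It expected C6 to bond there first, with C1-C6 the shorter forming bond and C8-C2 the longer one. The forecaster thought that the aryl group on C1 should temper that gap without reversing it. It reasoned that C8 could carry negative charge beside the benzoyl group and keep the gap open.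

Behind both geometries and energies stands OrbMol v2, which is a neural network potential. The potential aims to copy ωB97M-V with def2-TZVPD. A small network trained on like steps at the potential's target DFT level corrected geometries and energies alike.

The measure is gas-phase electronic energy, from the isolated molecules.

The reactants face a 22.7 kcal/mol barrier. The blind forecast of 20.0 kcal/mol for the barrier came out 2.7 kcal/mol too low. On the other side of the step stands a reaction energy of -6.5 kcal/mol between the separated, relaxed molecules of the two sides. The barrier rests on a single initial conformer.

The next question concerns the bonds themselves. GFN2-xTB supplied charges and Wiberg bond orders. The two forming bonds appear with C1-C6 with a bond order of 0.44 in the transition state and C8-C2 with a bond order of 0.28. The alkene of the substrate shows C1-C8 with a bond order of 1.36. The carbon framework of the furan carries C6-C7 with a bond order of 1.26, C7-C5 with a bond order of 1.55 and C5-C2 with a bond order of 1.33. Between the two partners, the furan has given up electron density at the saddle point, and the substrate has taken up electron density at the transition state.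

The product carries C1-C6 of length 1.56 Å at the end of the path and C8-C2 measuring 1.57 Å in the path's last minimum. The saddle point shows a C1-C6 length of 1.97 Å. The guess of 2.05 Å for C1-C6 lay 0.08 Å too long. The second forming bond appears as C8-C2 measuring 2.26 Å at the transition state. The forecast of 2.40 Å for C8-C2 proved 0.14 Å too long. The carbonyl group on the alkene lies away from the diene (exo), and the other approach is not told here.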